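Student: What happens in this step, `n1c[c:4]c(N(C(=O)N2CCN3CC(=O)N(C(=O)[C@@H]3C2)[C@@H]2[C@@H](c3ccccc3)C2)C[CH:1]=[CH2:2])n1-c1ccccc1>>c1c(cccc1)-n1c2N(C[C@@H:1]([CH2:2])[c:4]2cn1)C(N1CCN2CC(N(C([C@@H]2C1)=O)[C@@H]1[C@@H](c2ccccc2)C1)=O)=O`?

Tutor: C1-C4 forms, and that is the one new bond. Nothing breaks, but C2-C1 becomes single. Now read the groups around those atoms. In the reactant, C4 is the carbon of the pyrazole ring that bears the unpaired electron. Next to C4 stands the ring carbon that carries the urea nitrogen, and this nitrogen also carries the allyl group. C1 is the inner alkene carbon of that allyl group, and C2 is its terminal methylene. The drawing therefore joins C4 to the inner carbon. In the product, C2 holds the unpaired electron as a methylene end outside the new ring. The change drawn is an attack of an aryl radical on an allyl group that makes a five-membered ring.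

Two questions are open. How far apart are C1 and C4 at the saddle point, and how much has C2-C1 stretched there? The alkene bond of the allyl group comes out with C2-C1 of length 1.32 Å at the reactant end. The saddle point has a C1-C4 distance of 2.23 Å at the saddle point and C2-C1 measuring 1.35 Å in the transition structure. The new ring shows a C1-C4 length of 1.51 Å at the path's end and C2-C1 measuring 1.48 Å at the path's end.

How high is the climb, and where does the step finish? For the energies, gas-phase electronic energy is meant, measured from the starting minimum. The origin of both energies and geometries is OrbMol v2, which is a neural network potential. The calculation puts this step at a barrier of 5.6 kcal/mol. For the step as a whole, it has a -28.5 kcal/mol reaction energy between the path's two minima. One initial conformer lies behind the barrier. The potential imitates ωB97M-V in def2-TZVPD.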